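`O=[N+]([O-])c1cccc(-c2cc[n:7][c:1]([N:6]=[N+:8]=[N-:9])c2)c1`

Student: What does the azide group on this pyridine ring do with the ring nitrogen beside it?

Tutor: Let us start with what the drawing tells us. C1 is a carbon of the pyridine ring and carries the azide group, joined through N6. One of its ring neighbours is the ring nitrogen N7, which bears no substituent. The azide group is a chain of three nitrogens, N6, N8 and N9, with a formal plus charge on N8 and a formal minus charge on the terminal N9. The nitrophenyl group stands on the ring carbon para to N7, and no bond of that group changes between the two sides. Here is the reaction as drawn: `O=[N+]([O-])c1cccc(-c2cc[n:7][c:1]([N:6]=[N+:8]=[N-:9])c2)c1>>O=[N+]([O-])c1cccc(-c2cc[n:7]3[n:9][n:8][n:6][c:1]3c2)c1`. As drawn, from left to right, this step is an azide-tetrazole ring closure.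

Compare the two sides. On the right N9 is bonded to N7, so N7-N9 forms and a ring closes. That new ring has five atoms, four of them nitrogen, and it shares one edge with the six-membered ring. The formal charges of the azide chain are gone from the drawing on the right. The other two bonds to keep in view are C1-N6 and N8-N9.

The energy along the way lies outside the drawing, so we turn to the calculation. For the energies, barriers are counted from the minimum at the reactant end of the path; unless something else is named they are given in electronic energy, in the gas phase, at B3LYP-D3(BJ)/def2-SVP. For the bonds, by bond order is meant the Wiberg bond order in the IAO basis.

Start with the two atoms of the new bond, N7 and N9. At 24% of the stretch of the path in which the bonds change the electronic energy at B3LYP-D3(BJ)/def2-SVP in the gas phase is 18.7 kcal/mol above the minimum at the reactant end of the path, with N7-N9 at 2.23 Å (bond order 0.22).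

Where does the transition state lie? The transition state comes at 48% of the stretch of the path in which the bonds change. Judged by how far the bond changes have come, the transition state is early.

How high is that saddle point? The calculation gives a 20.8 kcal/mol barrier in electronic energy above the minimum at the reactant end of the path at B3LYP-D3(BJ)/def2-SVP in the gas phase, and beside it stands a 20.3 kcal/mol barrier in electronic energy above the minimum at the reactant end of the path at ωB97M-V/def2-TZVP//B3LYP-D3(BJ)/def2-SVP in the gas phase.

How many stages does the path have? The path has a single stage.

Now return to N7-N9, near the close of the stretch in which the bonds change. At 95% of the stretch of the path in which the bonds change the electronic energy at B3LYP-D3(BJ)/def2-SVP in the gas phase is 7.3 kcal/mol above the minimum at the reactant end of the path, with N7-N9 at 1.46 Å (bond order 1.07). At 95% of that stretch the path is not yet at its end: the energy there lies 5.5 kcal/mol above the minimum at the product end of the path. The step comes with a 1.8 kcal/mol reaction energy in electronic energy between the minima at the two ends of the path at B3LYP-D3(BJ)/def2-SVP in the gas phase. This step's reaction energy is better taken from ωB97M-V/def2-TZVP, which on the same geometries gives -3.7 kcal/mol. In electronic energy the step is therefore downhill, not uphill.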